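The forecaster thought first of the two ring carbons beside the nitrogen. The reaction as drawn is `CC(=O)N1[CH2:1][CH:3]=[C:7](CC(C)C)[CH2:6]1>>CC(=O)n1[cH:1][cH:3][c:7](CC(C)C)[cH:6]1.[H][H]`. The step drawn here, read from left to right, is a loss of dihydrogen from a five-membered ring (a 1,4-elimination across the ring). The reactant ring has five atoms: the nitrogen, C1, C3, C7 and C6. C1 bears H1 and C6 bears H6, the nitrogen bears an acetyl group, and C7 bears an isobutyl group. C1 and C6 are both bonded to the nitrogen, and each is joined to one end of the drawn double bond C3-C7. On the drawn structures, H1-C1 and C6-H6 break and H1-H6 forms, so the two hydrogens leave as one molecule of dihydrogen. The acetyl group and the isobutyl group keep their places in the product. The product ring still holds five atoms.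

The forecaster reasoned that the electrons left behind would combine with the C3-C7 double bond and give the conjugated pair C1-C3 and C7-C6. The forecaster reasoned that two carbon-hydrogen bonds would have to be largely broken before the new hydrogen-hydrogen bond gave anything back. The forecaster reasoned that bending the two hydrogens toward one another inside a small ring should add to the cost. The forecaster judged that the acetyl group should draw the nitrogen lone pair into the amide and reduce the payoff of the new ring. The isobutyl group on C7 was thought to have almost no effect. The forecaster inferred a figure for the barrier from these costs. The forecaster reasoned that the gain from the new ring should leave the step close to thermoneutral, so the transition state should be central. The forecaster pictured H1-C1 and C6-H6 as clearly stretched at that point. The forecaster pictured H1-H6 there as a bond still stretched beyond free dihydrogen but already formed.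

The energy of the climb comes next. Unless something else is named, an energy here is an enthalpy at ωB97M-V/def2-TZVP on geometries from B3LYP-D3(BJ)/def2-SVP in the gas phase and a barrier is counted from the minimum at the reactant end of the path. For this step the calculation gives a 55.6 kcal/mol barrier at ωB97M-V/def2-TZVP//B3LYP-D3(BJ)/def2-SVP in the gas phase, in enthalpy, above the minimum at the reactant end of the path. The blind forecast of 52.0 kcal/mol for the barrier in enthalpy above the minimum at the reactant end of the path at ωB97M-V/def2-TZVP//B3LYP-D3(BJ)/def2-SVP in the gas phase was 3.6 kcal/mol too low.

The lengths come next, beginning with the two breaking bonds. The reactant has H1-C1 at 1.11 Å at the reactant end of the path and C6-H6 at 1.11 Å. One of them reaches H1-C1 at 1.51 Å at the transition state. The forecast of 1.45 Å for H1-C1 was 0.06 Å too short, which counts as a hit. The other reaches C6-H6 at 1.52 Å. H1-C1 at the transition state, 1.51 Å, and C6-H6, 1.52 Å, are about the same. The new bond in the dihydrogen product has H1-H6 at 0.76 Å at the product end of the path. Along the path the same bond shows H1-H6 at 1.09 Å at the transition state. The forecast of 0.98 Å for H1-H6 was 0.11 Å too short.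

How far each bond has come is a question of bond order, and by bond order is meant the Wiberg bond order in the IAO basis, by charge the IAO charge, at B3LYP-D3(BJ)/def2-SVP. The bonds that break and form show an H1-C1 bond order of 0.47 at the transition state, a C6-H6 bond order of 0.47 and an H1-H6 bond order of 0.41. Within the ring the calculation has a C1-C3 bond order of 1.24, a C7-C6 bond order of 1.21 and a C3-C7 bond order of 1.60. The two hydrogens begin with H1 with a charge of 0.14 e at the reactant end of the path and H6 with a charge of 0.12 e. The same two hydrogens then carry H1 with a charge of -0.01 e at the transition state and H6 with a charge of -0.01 e. The carbons they leave begin with C1 with a charge of -0.13 e at the reactant end of the path and C6 with a charge of -0.14 e. Those carbons then carry C1 with a charge of -0.07 e at the transition state and C6 with a charge of -0.10 e.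

Along the path the bonds change in one stage, and along the path C6-H6 and H1-C1 change together. Along the path C6-H6 and H1-H6 change together. Counted against the whole path, H1-C1 stands at 49% of its change in bond order at the transition state, and C6-H6 stands at 50% of its change in bond order. For the forming bond, H1-H6 stands at 41% of its change in bond order. At the transition state, C6-H6 and H1-C1 are about equally far along. On average the three forming and breaking bonds stand at 47% of their change in bond order at the transition state, and the step has a synchronicity of 0.94 at the transition state. On the position of the saddle point, the blind forecast that the transition state would be central holds: the saddle point is central.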